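`C[C@@H:4]1[C:7](=O)[CH:5]=[C:9]1c1cccnc1>>C/[CH:4]=[C:9](\c1cccnc1)[CH:5]=[C:7]=O`

`CO[C:9]1=[CH:5][C:7](=O)[C@H:4]1C>>CO/[C:9]([CH:5]=[C:7]=O)=[CH:4]\C`

The pair shown is made of two reactions of a single class: from left to right as drawn, an electrocyclic ring opening of a cyclobutenone to a vinylketene each time.

The same four carbons carry the change in the 3-pyridyl member and in the methoxy member. On the left-hand side of each stands a four-membered ring: C4 bears a methyl group and a hydrogen, C7 is the carbonyl carbon, C5 bears a hydrogen, and C9 is joined to C5 by the ring's double bond. On the right-hand side of each stands an open chain, linked in the order methyl carbon, C4, C9, C5, C7, and C7 ends in the ketene oxygen. The bond C7-C4 breaks. C9-C4 rises to a double bond, and so does C7-C5. C5-C9 drops to a single bond. No two atoms that are apart on the left are joined on the right.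

The one group that is changed is the group on C9. In the 3-pyridyl member it is a pyridine ring, attached through a ring carbon; in the methoxy member it is an oxygen carrying a methyl group, attached through that oxygen. On both sides of both reactions the group stands directly on C9, an atom whose bonds change. C9 lies between C4 and C5, and C4 is one end of the bond that breaks.

One definition serves both members: right-hand side less left-hand side, taken between the reactant and the product, each at its lowest located minimum; structures are not part of the comparison: reactants and products are the gas-phase ones in both media; lower means more negative or less positive, and a lower member is named only where the two differ by more than 1.0 kcal/mol; only the medium changes; the reaction energies stay electronic and at B3LYP-D3(BJ)/def2-SVP.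

In the gas phase the 3-pyridyl member shows a reaction energy of 0.2 kcal/mol, the methoxy member one of 5.1 kcal/mol: a difference of 4.9 kcal/mol, and the 3-pyridyl member lies lower.

In a conductor-like polarizable continuum model of acetonitrile the reaction energy of the 3-pyridyl member is 2.7 kcal/mol and that of the methoxy member 8.3 kcal/mol, so that the 3-pyridyl member lies 5.6 kcal/mol lower.

Run the methoxy member's reaction forwards and the 3-pyridyl member's backwards, on paper: the energy of that exchange is the methoxy member's reaction energy less the 3-pyridyl member's.

The shifts from the gas phase to the conductor-like model of acetonitrile are +2.5 kcal/mol (the 3-pyridyl member) and +3.2 kcal/mol (the methoxy member); the difference between the two changes by 0.7 kcal/mol, from +4.9 kcal/mol to +5.6 kcal/mol.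

For 275 pairs from 256 reactions of the class, by size, reaction energies shift by 1.8 kcal/mol in the median and differences change by 0.5 kcal/mol; eight in ten differences change by no more than 1.0 kcal/mol; a lower member is named in the gas phase in 198 pairs; in the conductor-like model of acetonitrile that member stays lower in 184, gives way in none, and the call is too close in 14; that count includes this pair.

For a pair of the class that was not counted, take the difference in the conductor-like model of acetonitrile to be its value in the gas phase: within 1.0 kcal/mol of that value eight times out of ten; of the 198 ranked pairs the ranking survives in 184; one reaction energy alone shifts by 1.8 kcal/mol in the median, at least double the 0.5 kcal/mol of a difference; the counts compare one setting with the other and give no verdict on the continuum model.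

Held against that rule, this pair's difference changes by 0.7 kcal/mol, within the rule's 1.0 kcal/mol; in the gas phase as in the conductor-like model of acetonitrile, the lower reaction energy belongs to the 3-pyridyl member.

How often such an estimate holds was counted on some computed cases of the class; for further cases it may hold less often.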